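I start with the drawn structures. `c1(O[C@H](c2c(cccc2Cl)Cl)C)cc2c(c(/[CH:2]=[CH:8]/C(O)=O)ncc2nc1)C1CC1.[CH:4]1=[CH:5][CH:9]=[CH:3]C1>>[C@H:3]12[CH:9]=[CH:5][C@H:4](C1)[C@H:8](C(O)=O)[C@H:2]2c1c(C2CC2)c2c(cn1)ncc(c2)O[C@H](c1c(cccc1Cl)Cl)C`. On the left I see two molecules. The substrate has a chain of C2 and C8 joined by a double bond. C2 sits on a fused pair of six-membered rings, each with one ring nitrogen. The ring carbon next to the one bearing C2 carries a cyclopropyl group. C8 carries the carboxylic acid. The cyclopentadiene is a five-membered ring, with double bonds C3-C9 and C5-C4, closed by a methylene carbon. On the right, two bonds have formed: C2-C3 and C8-C4. C2-C8 drops to a single bond. C3-C9 and C5-C4 drop to single bonds. C9-C5 turns into a double bond. The methylene carbon now bridges C3 and C4.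

Read left to right, the step is a Diels-Alder reaction.

The forecaster had the drawings, the changing bonds, the method and the questions, but no number. The forecaster reasoned that the acid alone would make C2 the more electrophilic end. The azine ring should instead favour attack at C8 because it could stabilise developing charge at C2. The forecaster thought the cyclopropyl group would twist that ring partly out of the alkene plane and weaken its conjugation. That group should also slow bond formation at C2. The forecaster concluded that the acid should win modestly, and that C2-C3 should be slightly shorter than C8-C4. It expected much less difference between the two bonds than in a simple acrylate.

On the barrier, the forecaster reasoned that a substituent on the second alkene carbon would raise it above that of a parent acrylate. It thought a disubstituted alkene would pay a cost and lose conjugation as it pyramidalises. It expected the extra acceptor character to recover only part of that cost. The forecaster assumed that contact between the diene and the large ring surface would stabilise the reactants, and that part of this contact would be lost at the saddle point.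

Now I turn to the calculation. A neural network potential named OrbMol v2 produced both geometries and energies. The potential was fitted to ωB97M-V with def2-TZVPD. Energies and geometries both include a correction from a small network trained on similar steps at the potential's target DFT level. Energies are gas-phase electronic energy, counted from the two partners' complex.

I take the height of the step now. The computation yields a 23.7 kcal/mol barrier. The blind guess of 21.0 kcal/mol for the barrier lies 2.7 kcal/mol under the calculated value. Next I note a reaction energy that comes to -15.9 kcal/mol, from start to end of the path. Just one starting arrangement and conformer of the partners was followed.

Now the bonds. Charges and Wiberg bond orders are those of GFN2-xTB. At the transition state I read a C2-C3 bond order of 0.33 at the saddle point and a C8-C4 bond order of 0.31. The alkene bond of the substrate shows a C2-C8 bond order of 1.41. In the diene I read a C3-C9 bond order of 1.45, a C9-C5 bond order of 1.40 and a C5-C4 bond order of 1.46.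

Charge comes next. The substrate has taken up electron density at the saddle point, and the cyclopentadiene has given up electron density at the transition state.

Now the distances. The product has C2-C3 measuring 1.57 Å in the path's last minimum and C8-C4 at 1.58 Å in the path's last minimum. The optimised saddle point shows C2-C3 of length 2.20 Å. The guess of 2.18 Å for C2-C3 is 0.02 Å shorter than the calculated value. I go on to the other new bond, with C8-C4 at 2.21 Å in the transition structure. The forecast of 2.30 Å for C8-C4 is 0.09 Å longer than the calculated value. The carbonyl group on the alkene lies away from the diene (exo), and the other approach is not told here.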